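Problem. Consider the rearrangement `C[CH:3]([O:4]N)[CH2:2][NH2:8]>>C[CH:3]([NH2:8])[CH2:2][O:4]N`, in which an aminooxy group and an amino group on neighbouring carbons change places. Unless something else is named, an energy here is an electronic energy at B3LYP-D3/TZVP in the gas phase, and a barrier is counted from the reactant as the data set optimised it on its own. Bond orders and charges are ours, at B3LYP-D3(BJ)/def2-SVP on the geometries of the RGD1 data set; the energies are that set's own, at B3LYP-D3/TZVP; the set assigned the saddle point to this reaction with a trained classifier, and it reports no path followed from it at a DFT level. How high is the barrier of this step, and what is its reaction energy?

Solution. What has to be known before any energy can be asked for? The bonds. In the reactant `C[CH:3]([O:4]N)[CH2:2][NH2:8]`, the carbon C3 bears a methyl group and the oxygen O4, which itself bears an amino group; the neighbouring methylene carbon C2 bears the nitrogen N8. In the product `C[CH:3]([NH2:8])[CH2:2][O:4]N`, N8 is bonded to C3 and O4 is bonded to C2. Four bonds change between the two drawings: C3-N8 forms, C2-O4 forms, C3-O4 breaks and C2-N8 breaks. The bond between C2 and C3 stands in both drawings, so C2, C3, O4 and N8 make a ring of four reacting atoms at the transition state.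

What does that ring look like at the saddle point? The calculation gives C3-N8 at 1.66 Å and C2-O4 at 2.31 Å and C3-O4 at 2.35 Å and C2-N8 at 1.63 Å at the transition state. What, beside the distances, tells how much bonding there is? A word on terms: by bond order is meant the Wiberg bond order in the IAO basis, by charge the IAO charge, at B3LYP-D3(BJ)/def2-SVP on the data set's geometries. How strongly does nitrogen hold each of the two carbons? The calculation gives a bond order of 0.69 for C3-N8 at the transition state and a bond order of 0.73 for C2-N8. And how strongly does oxygen hold them? For the oxygen the calculation gives a bond order of 0.13 for C3-O4 and a bond order of 0.15 for C2-O4.

How far has each bond at C3 changed? On the breaking bond and the forming bond there: C3-O4 stands at 89% of its change in bond order, and C3-N8 stands at 67% of its change in bond order. What of the two bonds at C2? There C2-N8 stands at 30% of its change in bond order, and C2-O4 stands at 15% of its change in bond order. Where does the transition state stand between the two sides when all four are counted? According to the calculation, on average the four forming and breaking bonds stand at 50% of their change in bond order, and the transition state is central.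

If oxygen is held by such small bond orders, where is the charge? The calculation puts -0.69 e on O4 at the transition state and -0.41 e on N8, and on the two carbons it puts 0.08 e on C3 and -0.08 e on C2.

Now the energies. How high is the saddle point? The calculation gives a barrier in electronic energy at B3LYP-D3/TZVP in the gas phase (above the reactant as the data set optimised it on its own) that comes to 75.9 kcal/mol. Reactant and product hold the same kinds of bond, differing in which carbon carries which group; what does the exchange cost or return? The calculation gives a -0.1 kcal/mol reaction energy in electronic energy at B3LYP-D3/TZVP in the gas phase (between the molecules of the two sides, each as the data set optimised it on its own). And the way back? For the reverse reaction the calculation gives a 75.9 kcal/mol reverse barrier in electronic energy at B3LYP-D3/TZVP in the gas phase (above the product as the data set optimised it on its own).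

The answer: a barrier of 75.9 kcal/mol in electronic energy at B3LYP-D3/TZVP in the gas phase (above the reactant as the data set optimised it on its own); a reaction energy of -0.1 kcal/mol in electronic energy at B3LYP-D3/TZVP in the gas phase (between the molecules of the two sides, each as the data set optimised it on its own).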